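What could the forecaster see, and what was hidden from it? It saw two drawn molecules, the product, and the list of bonds that change. It saw no energy, no length and no bond order. To fix the names, partner A is `[CH:4]#[N+:8][CH2-:5]`, which bears C4, C5 and N8, and partner B is `[CH2:7]=[CH:6]COC`, which bears C6 and C7. In partner A the nitrogen N8 stands between the two carbons C4 and C5. In the drawing N8 bears a positive formal charge and C5 a negative one. In partner B the methoxymethyl group is attached to C6, and C7 is the unsubstituted methylene end. The labelled reaction is `[CH:4]#[N+:8][CH2-:5].COC[CH:6]=[CH2:7]>>COC[C@@H:6]1[CH2:5][N:8]=[CH:4][CH2:7]1`. C4-C7 forms and C5-C6 forms, so a ring closes, and the product as drawn is a five-membered ring with one nitrogen atom in it.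

What did the forecaster make of this? The forecaster reasoned that the three-atom partner has high-lying frontier orbitals and should add readily to a simple alkene. It thought the methoxymethyl group would do about what a small alkyl group does on the double bond. A low barrier was therefore expected. The forecaster argued that the reaction should release much energy, so that the saddle point would come early, with both forming bonds still long. It reasoned that the carbanion end C5 would reach for C6 ahead of the other pair. The substituent on C6 was expected to stretch that contact somewhat, yet C5-C6 should still be the shorter of the two distances.

What has to be known before anything else? Whether there is one saddle point between the two sides, and what moves in it. In the calculation the path runs in one stage, and the optimised saddle point has a single imaginary frequency of 387i cm-1. How is that motion divided between the two contacts? Of the stretching of the two forming bonds in the imaginary mode, C4-C7 makes up 52%.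

How long is each contact at that point? The saddle point shows C4-C7 at 2.39 Å at the transition state. On this distance, the forecast of 2.45 Å for C4-C7 came out 0.06 Å too long, which counts as a hit. Its neighbour across the ring is found as C5-C6 at 2.49 Å. The forecast of 2.30 Å for C5-C6 came out 0.19 Å too short. The guess that C5-C6 would be the shorter contact did not hold.

A length alone does not tell how much bonding is there, and a measure must be agreed upon: by bond order is meant the Wiberg bond order in the IAO basis, by charge the IAO charge, at B3LYP-D3(BJ)/def2-SVP. With that measure, the bond order of C4-C7 at the transition state, 0.27, and that of C5-C6, 0.24, are about the same. How much of the whole change does this amount to? According to the computed orders, the two forming bonds have made 25% of their change in bond order on average at the transition state. As to where the saddle point lies on the way, the blind forecast that the transition state would be early holds: the saddle point is early.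

What does reaching this geometry cost each molecule? An energy needs its convention, and here barriers are counted from the separated molecules; unless something else is named they are given in electronic energy, in the gas phase, at ωB97M-V/def2-TZVP//B3LYP-D3(BJ)/def2-SVP. Splitting the climb into its parts, the 10.5 kcal/mol of electronic energy to distort partner A, the 6.6 kcal/mol of electronic energy to distort partner B and the electronic interaction energy of -13.1 kcal/mol between them add up to the barrier of 4.0 kcal/mol in electronic energy above the separated molecules at B3LYP-D3(BJ)/def2-SVP in the gas phase.

How much does the height depend on the method applied to one and the same geometry? Another functional yields a barrier in electronic energy above the separated molecules at M06-2X/def2-TZVP//B3LYP-D3(BJ)/def2-SVP in the gas phase that comes to 7.2 kcal/mol. The same geometry then comes out with a barrier in electronic energy above the separated molecules at ωB97M-V/def2-TZVP//B3LYP-D3(BJ)/def2-SVP in the gas phase that comes to 7.3 kcal/mol. For this height, the blind forecast of 8.0 kcal/mol for the barrier in electronic energy above the separated molecules at ωB97M-V/def2-TZVP//B3LYP-D3(BJ)/def2-SVP in the gas phase came out 0.7 kcal/mol too high, which counts as a hit.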